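`CC(=O)[N-:1]/[N+:9](C)=[N:5]/C(F)F.FC(F)(F)[C:8]#[CH:6]>>CC(=O)[N:1]1[N:9](C)[N:5](C(F)F)[CH:6]=[C:8]1C(F)(F)F`

`CC(=O)[N-:1]/[N+:9](C)=[N:5]/C(F)(F)F.FC(F)(F)[C:8]#[CH:6]>>CC(=O)[N:1]1[N:9](C)[N:5](C(F)(F)F)[CH:6]=[C:8]1C(F)(F)F`

The two reactions drawn here belong to one class: read from left to right, each is a 1,3-dipolar cycloaddition of an azimine to an alkyne.

The difluoromethyl member and the trifluoromethyl member share the same alkyne and the same chain of three nitrogens. Take the alkyne to begin with. It is a terminal alkyne: C6 carries a hydrogen, and C8 carries a trifluoromethyl group that is common to both reactions. Now the azimine. Its nitrogens run in a row, N1, N9, N5. N1 holds an acetyl group and the formal negative charge. N9 holds a methyl group and the formal positive charge, and it is double-bonded to N5.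

In both members two bonds form: N5 joins C6, the carbon with the hydrogen, giving the new bond N5-C6, and N1 joins C8, giving the new bond N1-C8. The N5-N9 double bond drops to a single bond, and the C6-C8 triple bond drops to a double bond. No bond breaks outright.

The one group that is changed sits directly on N5, an atom that gains a bond. The difluoromethyl member has a carbon with two fluorines and a hydrogen there; the trifluoromethyl member has a carbon with three fluorines. The group keeps all of its own bonds.

Each product is a neutral five-membered ring of three nitrogens and two carbons, running N1, N9, N5, C6, C8, with every substituent still on its original atom.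

A barrier means, for both members, the height above the separated molecules; electronic energy and the gas phase apply to every barrier here; gaps of 1.0 kcal/mol or less are left uncalled; the energies at both levels rest on the geometries optimised at B3LYP-D3(BJ)/def2-SVP.

The difluoromethyl member's barrier stands at 4.8 kcal/mol and the trifluoromethyl member's at 6.4 kcal/mol at B3LYP-D3(BJ)/def2-SVP; the difluoromethyl member's is the lower by 1.6 kcal/mol.

At B3LYP-D3(BJ)/def2-TZVP one finds a barrier of 11.4 kcal/mol for the difluoromethyl member and of 12.7 kcal/mol for the trifluoromethyl member, a gap of 1.3 kcal/mol with the difluoromethyl member as the lower.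

The change from B3LYP-D3(BJ)/def2-SVP to B3LYP-D3(BJ)/def2-TZVP moves the difluoromethyl member's barrier by +6.6 kcal/mol and the trifluoromethyl member's by +6.3 kcal/mol; with its sign, as the trifluoromethyl member's barrier less the difluoromethyl member's, the gap reads +1.6 kcal/mol and then +1.3 kcal/mol: a move of 0.3 kcal/mol.

For the 532 pairs counted in this class, which 359 reactions make up, a gap moves by 0.6 kcal/mol in the median where a barrier moves by 5.1 kcal/mol (sizes alone), and by 1.4 kcal/mol or less in eight pairs of ten; 355 of the pairs have a gap that is called at B3LYP-D3(BJ)/def2-SVP: at B3LYP-D3(BJ)/def2-TZVP the order is kept in 311 of these, turned round in none and too close to call in 44; this pair is one of those counted.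

As for a further pair of this class, the gap at B3LYP-D3(BJ)/def2-TZVP is usually found within 1.4 kcal/mol of the gap at B3LYP-D3(BJ)/def2-SVP; a barrier by itself moves by 5.1 kcal/mol in the median, at least twice as far as a gap (0.6 kcal/mol); what is counted is what the change of level does to a pair's gap, not the error of either level.

For this pair the gap's move is 0.3 kcal/mol: within the 1.4 kcal/mol that covers eight cases of ten; the pair's order holds: the difluoromethyl member has the lower barrier at B3LYP-D3(BJ)/def2-SVP and at B3LYP-D3(BJ)/def2-TZVP.

How often such an estimate holds was counted on some computed cases of the class; for further cases it may hold less often.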